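`C[N:3]=[C:8]=N.C[CH:7]=O`

Bonds to make and break, by label: C8-C7, N3-H7, C7-H7 and N3-C8, all in `C[N:3]=[C:8]=N.C[CH:7]=O>>[H]/N=[C:8](/[NH:3]C)[C:7](C)=O`. What changes in this step is this: a carbon-carbon bond forms, a hydrogen-nitrogen bond forms, a carbon-hydrogen bond breaks and a carbon-nitrogen double bond becomes a single bond; the class of this step holds steps that start from two molecules, taken from a public data set and computed anew, that share one pattern of such changes with it. Of a structure only the changing bonds, and which of them have an atom in common, decide on membership; 10 non-hydrogen atoms is the largest member's size.

The two molecules are a carbodiimide and acetaldehyde. In the carbodiimide, C8 is the central carbon, double-bonded to N3 on one side and to a second nitrogen on the other; N3 carries a methyl group, and the second nitrogen carries a hydrogen. Acetaldehyde brings C7, its carbonyl carbon, which bears a methyl group, the oxygen and H7. H7 moves from carbon to nitrogen: C7-H7 breaks and N3-H7 forms. C7 joins the central carbon of the carbodiimide as C8-C7 forms, and N3-C8 drops to a single bond. At the saddle point the reacting atoms form a ring of four atoms: N3, C8, C7 and H7. The product is an amidine carrying an acetyl group on C8. C7 is now a ketone carbon with no hydrogen on it, and N3 bears its methyl group, the former H7 and C8.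

Gas phase, electronic energies, barriers from the separated molecules; the geometries come from B3LYP-D3(BJ)/def2-SVP. 70.3 kcal/mol at M06-2X/def2-TZVP, 69.4 kcal/mol at ωB97M-V/def2-TZVP: this step's barrier moves by -0.9 kcal/mol between the two. Eight of ten of the 76 steps of its class computed alike show a move between -1.6 kcal/mol and +0.5 kcal/mol, with a median of -0.9 kcal/mol: this step lies inside that span. Here the allowance outweighs the class's median move, -0.9 kcal/mol; what carries over to a next step computed alike is the barrier at M06-2X/def2-TZVP plus the class's median, with an allowance of 1.4 kcal/mol, as an estimate of the barrier at ωB97M-V/def2-TZVP: in the class itself that held for eight of ten or more of the steps. With nothing added this step's barriers at M06-2X/def2-TZVP and at ωB97M-V/def2-TZVP lie 0.9 kcal/mol apart; once the median is added the distance is 0.0 kcal/mol (the sum: 69.4 kcal/mol): within the allowance. This step is itself among the 76 steps counted.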